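Start from the frontier orbitals of the two molecules in `O=[C:4]=[C:5](F)F.FC(F)C[C:1]#[CH:3]>>O=[C:4]1[C:5](F)(F)[C:1](CC(F)F)=[CH:3]1`. Partner A is `O=[C:4]=[C:5](F)F`, which bears C4 and C5, and partner B is `[CH:3]#[C:1]CC(F)F`, which bears C1 and C3. Partner A has the HOMO of partner A at -6.6 eV at B3LYP-D3(BJ)/def2-SVP and the LUMO of partner A at -2.8 eV at B3LYP-D3(BJ)/def2-SVP. Partner B has the HOMO of partner B at -7.8 eV at B3LYP-D3(BJ)/def2-SVP and the LUMO of partner B at 0.7 eV at B3LYP-D3(BJ)/def2-SVP. Which pairing of orbitals sits closer? The gap from the HOMO of partner A to the LUMO of partner B at B3LYP-D3(BJ)/def2-SVP, 7.3 eV, is larger than the gap from the HOMO of partner B to the LUMO of partner A at B3LYP-D3(BJ)/def2-SVP, 5.0 eV.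

As drawn, from left to right, this step is a [2+2] cycloaddition of a ketene with an alkyne to a cyclobutenone.

Now read the drawing. C4 bears the oxygen and is double-bonded to C5, and C5 bears two fluorines. C3 bears a hydrogen, and C1 bears a methylene linked to a difluoromethyl end. C5-C1 and C4-C3 are the two bonds that form. C5-C4 drops to a single bond. C3-C1 is triple in the drawing of partner B and double in the product. The product holds a four-membered ring.

Open questions for later me: do the two new bonds grow in one stage? Which has come further at the transition state, and where does that point lie on the path?

The optimised saddle point has lengths of 2.81 Å for C5-C1 and 1.95 Å for C4-C3 at the transition state. The product has C5-C1 at 1.52 Å at the product end of the path and C4-C3 at 1.50 Å. Charges are IAO charges and bond orders are Wiberg bond orders in the IAO basis, at B3LYP-D3(BJ)/def2-SVP. The new bonds show C5-C1 with a bond order of 0.08 at the transition state and C4-C3 with a bond order of 0.36. C5-C1 stands at 9% of its change in bond order, and C4-C3 stands at 35% of its change in bond order. Along the path C4-C3 changes before C5-C1. The path runs in one stage, and the transition state is early.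

Does charge move between the partners on the way there? C3 carries a charge of -0.22 e on C3 at the reactant end of the path, then a charge of -0.17 e on C3 at the transition state. C4 carries a charge of 0.34 e on C4 at the reactant end of the path, then a charge of 0.27 e on C4 at the transition state.

Energies next. To keep the convention straight: what follows is enthalpy at ωB97M-V/def2-TZVP on geometries from B3LYP-D3(BJ)/def2-SVP in the gas phase, with each barrier counted from the separated molecules, wherever nothing else is named. What does it cost to bend each partner into shape? The electronic distortion energy of partner A at B3LYP-D3(BJ)/def2-SVP in the gas phase, 14.5 kcal/mol, is larger than that of partner B, 3.0 kcal/mol. Against that cost stands an electronic interaction energy of -14.9 kcal/mol between the two distorted partners at the transition state at B3LYP-D3(BJ)/def2-SVP in the gas phase. The 14.5 kcal/mol of electronic energy to distort partner A, the 3.0 kcal/mol of electronic energy to distort partner B and the electronic interaction energy of -14.9 kcal/mol between them add up to the barrier of 2.6 kcal/mol in electronic energy above the separated molecules at B3LYP-D3(BJ)/def2-SVP in the gas phase.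

How high is the climb in enthalpy? The calculation puts it at a barrier of 8.1 kcal/mol at ωB97M-V/def2-TZVP//B3LYP-D3(BJ)/def2-SVP in the gas phase, in enthalpy, above the separated molecules. Where does the step end? The product lies at a reaction energy of -70.4 kcal/mol at ωB97M-V/def2-TZVP//B3LYP-D3(BJ)/def2-SVP in the gas phase, in enthalpy, between the separate, relaxed molecules of the two sides.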